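`O=c1o[cH:1][cH:7][cH:9][cH:5]1.CC/[CH:3]=[CH:2]/C=O`

Notes to self on this step. Reading the drawing: in the ring partner, C1 carries the ring oxygen and C5 sits next to the ring carbonyl carbon, with C7 and C9 lying between C1 and C5. In the open-chain partner, C2 carries the aldehyde group and C3 carries the ethyl group.

The reaction as drawn: `O=c1o[cH:1][cH:7][cH:9][cH:5]1.CC/[CH:3]=[CH:2]/C=O>>CC[C@H:3]1[C@@H:5]2C(=O)O[C@@H:1]([CH:7]=[CH:9]2)[C@@H:2]1C=O`

The step drawn here, read from left to right, is a Diels-Alder reaction of a 2-pyrone with an alkene.

Two bonds form, C5-C3 and C1-C2. C3-C2, C1-C7 and C5-C9 drop to single bonds, and C9-C7 rises to a double bond. The transition state is s-trans: the aldehyde carbonyl group on C2 has its oxygen on the side of its bond to C2 away from C3-C2.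

The forecaster reasoned, mistakenly, that the ring oxygen would make C1 electron-rich, so the best orbital match would pair C1 with C2; in fact that oxygen makes C5 the diene's nucleophilic end, and the alkene's electrophilic end is C3. The forecaster expected C1-C2 to run ahead of C5-C3. It argued that the ethyl group on C3 would hold C5-C3 back. It reasoned, from the same mistaken premise about the ring oxygen, that C5 would be the less nucleophilic end. One would expect a concerted path in one stage, with a single transition state and no intermediate. The transition state should be central. The forecaster reasoned that the delocalized ring and the lactone would deactivate the diene. The aldehyde partner was thought to be only modestly activated. The forecaster concluded that both would push the barrier up.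

Now along the path, from the reactant end, with C5-C3 and C1-C2 as the bonds to watch. For these notes, the setting, unless another is named: electronic energy, B3LYP-D3(BJ)/def2-SVP, the gas phase, with a barrier measured from the complex of the two partners. Throughout, the bond orders are of Wiberg's kind, in the IAO basis and the charges are IAO charges.

Where does the transition state lie? The transition state is reached at 50% of the stretch of the path in which the bonds change. Watch C5-C3 and C1-C2 there: the point at 50% of the stretch of the path in which the bonds change has an electronic energy at B3LYP-D3(BJ)/def2-SVP in the gas phase of 25.1 kcal/mol above the complex of the two partners, with 2.17 Å for C5-C3 (bond order 0.41), 2.20 Å for C1-C2 (0.37). At the transition state, C5-C3 and C1-C2 are about equally far along. On position along the way: the blind forecast that the transition state would be central holds: judged by how far the bond changes have come at the transition state, 41% on average (under 40% early, over 60% late), the transition state is central; the per cent of the stretch says where it lies on the way, which is another measure.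

Do C5-C3 and C1-C2 change together or one after the other? The blind forecast that C1-C2 would change before C5-C3 along the path does not hold: along the path C5-C3 and C1-C2 change together. C5-C3 is half changed at 55% of the stretch of the path in which the bonds change, and C1-C2 is half changed at 58% of that stretch.

The blind forecast that the path would run in one stage holds: the path has a single stage.

How high is the climb? The calculation gives a barrier that comes to 26.9 kcal/mol in electronic energy above the complex of the two partners at ωB97M-V/def2-TZVP//B3LYP-D3(BJ)/def2-SVP in the gas phase. The path's own figure is a barrier that comes to 25.1 kcal/mol in electronic energy above the complex of the two partners at B3LYP-D3(BJ)/def2-SVP in the gas phase. The blind forecast of 21.0 kcal/mol for the barrier in electronic energy above the complex of the two partners at B3LYP-D3(BJ)/def2-SVP in the gas phase was 4.1 kcal/mol too low.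

Next stop for C5-C3 and C1-C2: the point at 99% of the stretch of the path in which the bonds change has an electronic energy at B3LYP-D3(BJ)/def2-SVP in the gas phase of 4.3 kcal/mol below the complex of the two partners, with 1.67 Å for C5-C3 (bond order 0.90), 1.66 Å for C1-C2 (0.89).

The point at 99% of that stretch is not the path's end: its energy stands 7.2 kcal/mol above the minimum at the product end of the path. The step as a whole has a -11.5 kcal/mol reaction energy in electronic energy between the minima at the two ends of the path at B3LYP-D3(BJ)/def2-SVP in the gas phase. With the geometries unchanged, a better level, ωB97M-V/def2-TZVP, gives this step a reaction energy of -18.9 kcal/mol.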